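`C1CC12[CH:9]=[CH:6][CH:1]=[CH:3]2.CC/[CH:4]=[N:8]/C`

What happens to the barrier of this cycloaddition when the ethyl group on C4 is replaced by a 3-furyl group?

Good question, and the place to begin is the drawing. For the ethyl member the reaction is `C1CC12[CH:9]=[CH:6][CH:1]=[CH:3]2.CC/[CH:4]=[N:8]/C>>CC[C@H:4]1[C@H:9]2C3(CC3)[C@H:3]([CH:1]=[CH:6]2)[N:8]1C`, and for the 3-furyl member it is `C1CC12[CH:9]=[CH:6][CH:1]=[CH:3]2.C/[N:8]=[CH:4]/c1ccoc1>>C[N:8]1[C@H:3]2C3(CC3)[C@H:9]([CH:6]=[CH:1]2)[C@H:4]1c1ccoc1`. The diene `[CH:6]1=[CH:9]C2([CH:3]=[CH:1]1)CC2` serves both members: a five-membered ring whose saturated carbon carries a spiro cyclopropane ring and stands between the diene ends C9 and C3. Its partner is an imine with a methyl group on N8 and the varied group on C4. Two bonds form, C9-C4 and C3-N8. Inside the two partners, C6-C1 rises to a double bond, C9-C6 drops to a single bond, C1-C3 drops to a single bond and C4-N8 drops to a single bond. Notice where the change sits: directly on C4, a reacting atom.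

Now take the view from the structures alone. The forecaster reasoned that the 3-furyl group would conjugate with the carbon-nitrogen double bond and lower the imine's unoccupied orbital. The forecaster assumed that this would improve overlap with the diene. The forecaster judged that the ethyl group would offer no conjugation and would mildly raise that orbital. The forecaster expected the 3-furyl member to have the lower barrier, and it guessed how wide the gap would be.

For the energies, what follows is electronic energy at ωB97M-V/def2-TZVP on geometries from B3LYP-D3(BJ)/def2-SVP in the gas phase, with each barrier counted from the separated molecules, wherever nothing else is named. On the order of the two members, the blind forecast that the 3-furyl member would have the lower barrier holds: the barrier in electronic energy above the separated molecules at ωB97M-V/def2-TZVP//B3LYP-D3(BJ)/def2-SVP in the gas phase for the 3-furyl member, 26.6 kcal/mol, is lower than that for the ethyl member, 28.2 kcal/mol. The blind forecast of 3.0 kcal/mol for the gap by which the 3-furyl member would lie below the other, both barriers taken in electronic energy above the separated molecules at ωB97M-V/def2-TZVP//B3LYP-D3(BJ)/def2-SVP in the gas phase, came out 1.4 kcal/mol too large, which counts as a hit. Read from the ethyl member to the 3-furyl member, the barrier in electronic energy above the separated molecules at ωB97M-V/def2-TZVP//B3LYP-D3(BJ)/def2-SVP in the gas phase of the 3-furyl member lies 1.6 kcal/mol below that of the ethyl member.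

Now take each transition state in turn, and one convention comes along: charges are IAO charges and bond orders are Wiberg bond orders in the IAO basis, at B3LYP-D3(BJ)/def2-SVP. The bond to ask about next is C9-C4, the new bond on the carbon that carries the changed group. The share of its change in bond order that C9-C4 has made at the transition state of the 3-furyl member, 42%, is smaller than that at the transition state of the ethyl member, 48%. Then comes C3-N8, the new bond at the imine nitrogen. The share of its change in bond order that C3-N8 has made at the transition state of the 3-furyl member, 49%, is larger than that at the transition state of the ethyl member, 43%. Next look at C4 itself, where the changed group sits. The charge on C4 at the transition state of the ethyl member, 0.01 e, is more positive than that at the transition state of the 3-furyl member, -0.02 e. Across the remaining reacting atoms, the two members are about the same in the charge on C9, the charge on C3 and the charge on N8, all at the transition state. As to the place of the saddle point along the path, the transition state is central in both members.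

The step ends at the products `CC[C@H]1[C@@H]2C=C[C@H](N1C)C21CC1` and `CN1[C@H](c2ccoc2)[C@H]2C=C[C@@H]1C21CC1`. For these, the reaction energy in electronic energy between the separate, relaxed molecules of the two sides at ωB97M-V/def2-TZVP//B3LYP-D3(BJ)/def2-SVP in the gas phase for the ethyl member, -13.4 kcal/mol, and that for the 3-furyl member, -12.6 kcal/mol, are about the same. For a closing look at the barriers, the barrier in electronic energy above the separated molecules at B3LYP-D3(BJ)/def2-SVP in the gas phase for the ethyl member, 24.2 kcal/mol, is higher than that for the 3-furyl member, 22.2 kcal/mol.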